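How high is the barrier of this step, and how much does that number depend on the calculation behind it? Let us start from the drawing: `CCC/[C:1](=[CH:4]/[N-:9][N+:2]#[C:6]C)[CH3:7]>>CCC[C:1](/[CH:4]=[N:9]\[N:2]=[CH:6]\C)=[CH2:7]`. At one end of the reacting chain stands C6, which carries a methyl group and is triply bonded to N2. N2 bears the formal positive charge, and its neighbour N9 bears the formal negative charge. N9 is bonded to C4, a vinyl carbon with one hydrogen, and C4 is doubly bonded to C1. C1 carries a propyl group and the methyl carbon C7, and H7 is one of the three hydrogens on C7. The step drawn here, read from left to right, is a [1,6] shift of hydrogen from a methyl group, cis to the dipole on the far carbon of the vinyl group, to the nitrile carbon of an N-vinyl nitrile imine, giving an azine. This shift is one of two rival steps of this nitrile imine, and this calculation does not show it to beat the other, ring closure to a 4H-pyrazole. The H7-C7 bond breaks and the H7-C6 bond forms, in the same step. In the product, C7-C1 rises to a double bond, with C7 now a methylene end. C1-C4 drops to a single bond, C4-N9 rises to a double bond, and N2-C6 drops to a double bond, with C6 now bearing the former H7 beside its methyl group. The two formal charges are gone. Geometries from B3LYP-D3(BJ)/def2-SVP; on them electronic energies in the gas phase, barriers from the reactant at its lowest located minimum. The barrier of this step: 25.0 kcal/mol at B3LYP-D3(BJ)/def2-SVP; 25.7 kcal/mol at B3LYP-D3(BJ)/def2-TZVP; the move, +0.7 kcal/mol. In its class the 99 steps computed alike have a median move of +0.5 kcal/mol; the middle eight tenths reach from +0.3 kcal/mol to +1.0 kcal/mol: this step lies inside that span. The class's median move is small, +0.5 kcal/mol, so it is the allowance that counts; the class's median added to the barrier at B3LYP-D3(BJ)/def2-SVP estimates the barrier at B3LYP-D3(BJ)/def2-TZVP for a next step computed alike, 0.5 kcal/mol being the allowance: in eight of ten cases or more a counted step stayed within the allowance. By themselves this step's two barriers differ by 0.7 kcal/mol; the class's median added gives a sum of 25.5 kcal/mol, 0.2 kcal/mol away: within the allowance. This step is not among the 99 steps counted.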